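Question: in the reaction `[CH:5]#[N+:4][NH-:2].COB(OC)[CH:8]=[CH2:6]>>COB(OC)[C@@H:8]1[NH:2][N:4]=[CH:5][CH2:6]1`, which bonds change, and how high is the barrier of this step?

Answer: two bonds have to be made, C5-C6 and N2-C8. None has to be broken outright: C5-N4 drops to a double bond and C6-C8 drops to a single bond, in the same step. N4-N2 is drawn as a single bond on both sides of the arrow, so the drawing gives it no change.

The reactant `[CH:5]#[N+:4][NH-:2]` is a chain of three heavy atoms: C5 bears one hydrogen and a triple bond to N4, N4 bears a formal positive charge, and N2 bears one hydrogen and a formal negative charge. The reactant `[CH2:6]=[CH:8]B(OC)OC` has the double bond C6-C8; C8 bears one hydrogen and a boron atom with two methoxy groups, and C6 is a methylene end. The two ends of the chain, C5 and N2, are the atoms that take up new partners, and the two carbons of the double bond are the partners they take up. The drawn product fixes the pairing: C5 goes to the methylene end C6, and N2 goes to C8, the carbon that bears boron. At the saddle point of this step the reacting atoms C5, N4, N2, C8 and C6 form a ring of five atoms.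

The product `COB(OC)[C@H:8]1[CH2:6][CH:5]=[N:4][NH:2]1` can be read by walking round its ring of five atoms. From C8, which keeps boron and its hydrogen, the ring runs through N2, which keeps its hydrogen, to N4, then to C5, which is doubly bonded to N4 and still bears one hydrogen, then to the methylene C6 and back to C8. Both formal charges of the chain are gone in the drawn product. C8 now carries four different groups and is a stereocentre, drawn as one configuration. The boron atom and its methoxy groups take no part in the bond changes as drawn.

Each number in a solvent rests on single points at the gas-phase geometries, in electronic energy at B3LYP-D3(BJ)/def2-SVP, and is set against the gas phase; the barrier is counted from the complex of the two partners; up to 0.5 kcal/mol counts as about the same. The calculation finds a barrier of 7.2 kcal/mol in the gas phase for this step. For acetonitrile, the conductor-like model lowers the barrier by 0.7 kcal/mol; SMD lowers it by 1.0 kcal/mol. For toluene, the conductor-like model lowers the barrier by 0.3 kcal/mol; SMD lowers it by 0.6 kcal/mol: the first counts as about the same as in the gas phase. Acetonitrile and toluene leave the barrier about where the other does, 0.4 kcal/mol apart, both in the conductor-like model. By charge is meant the IAO charge. The labelled atoms are C5, N4 and N2 of the chain and C6 and C8 of the double bond; at them C5-C6 and N2-C8 form, C5-N4 drops to a double bond, C6-C8 drops to a single bond, and N4-N2 is drawn single on both sides. At the transition state the labelled atoms bear 0.24 e less charge, signs aside, than at the reactant end of the path. Of every 100 steps computed alike whose labelled atoms bear over 0.10 e less charge, signs aside, at the transition state, acetonitrile in the conductor-like model lowers the barrier in 31, leaves it about the same in 35 and raises it in 34: this step is one of the 31 with the lower barrier; in SMD acetonitrile lowers this step's barrier.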